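The question: for the step `COC(=O)C[N-:3]/[N+:4](C)=[N:2]/C.FC(F)(F)[C:8]#[CH:9]>>COC(=O)C[N:3]1[N:4](C)[N:2](C)[C:8](C(F)(F)F)=[CH:9]1`, how high is the barrier, how long are the two forming bonds at the transition state, and how far has the reaction come at that point?

The forecaster could see the two structures, the bonds that change, the level and the medium; it could see no number of the calculation. The step drawn here, read from left to right, is a 1,3-dipolar cycloaddition of an azimine to an alkyne. Partner A is `C/[N:2]=[N+:4](\C)[N-:3]CC(=O)OC`, which bears N2, N3 and N4, and partner B is `[CH:9]#[C:8]C(F)(F)F`, which bears C8 and C9.

Partner A is a chain of three nitrogens. N3 at one end carries the formal negative charge and the arm with the ester group. N4 in the middle carries the formal positive charge and a methyl group. N2 at the other end carries a methyl group and is joined to N4 by a double bond. Partner B is an alkyne in which C8 bears the trifluoromethyl group and C9 bears a hydrogen. Two bonds form, N2-C8 and N3-C9, and they close a five-membered ring of N2, N4, N3, C9 and C8. In the product as drawn, N2-N4 drops to a single bond, a double bond joins C8 and C9, and the formal charges are gone.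

The forecaster reasoned that N3 would be the nucleophilic end of the dipole because of its formal negative charge. The forecaster thought the ester arm would temper that charge somewhat and still leave N3 the best donor. The forecaster reasoned that the trifluoromethyl group would withdraw strongly by induction and would make C9, the carbon remote from it, the electrophilic site. Attack at C9 should place developing negative character on C8, where the trifluoromethyl group should stabilize it. The forecaster concluded that N3-C9 should be appreciably shorter at the transition state and that N2-C8 should stay long. The forecaster pictured partner A as an electron-rich, high-lying dipole and partner B as an electron-poor alkyne. It inferred a small frontier-orbital gap from this pairing. It inferred a figure for the barrier from that gap. The forecaster reasoned that two new sigma bonds at the expense of two pi bonds and the dipole's charge separation would make the step strongly exothermic. It concluded that the transition state should be early, with bond formation only modest.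

Now the calculation. The path runs in one stage, through a saddle point with a single imaginary frequency of 349i cm-1. On the side of the charged nitrogen, the optimised structure has N3-C9 measuring 2.09 Å at the transition state. The forecast of 2.12 Å for N3-C9 was 0.03 Å too long, which counts as a hit. At the other end of the dipole stands N2-C8 measuring 2.18 Å. The forecast of 2.50 Å for N2-C8 was 0.32 Å too long. Set side by side, N3-C9 at the transition state, 2.09 Å, is shorter than N2-C8, 2.18 Å. In the ring of the product the two bonds settle at N2-C8 measuring 1.40 Å at the product end of the path and N3-C9 measuring 1.43 Å. The motion over the saddle point engages both new bonds. N3-C9 makes up 56% of the stretching of the two forming bonds in the imaginary mode, and N2-C8 makes up 44% of the stretching of the two forming bonds in the imaginary mode.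

How far has the reaction come at the saddle point? Here by bond order is meant the Wiberg bond order in the IAO basis, by charge the IAO charge, at B3LYP-D3(BJ)/def2-SVP. The new bonds carry an N2-C8 bond order of 0.33 at the transition state and an N3-C9 bond order of 0.38. The bonds already present in the partners stand at an N2-N4 bond order of 1.34, an N4-N3 bond order of 1.29 and a C8-C9 bond order of 2.44. N2-C8 has covered 29% of the way to its product bond order, and N3-C9 has covered 36% of the way to its product bond order. The two forming bonds have made 33% of their change in bond order on average, and the calculation gives a synchronicity of 0.91 at the transition state. The blind forecast that the transition state would be early holds: the saddle point is early.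

What do the orbitals of the separate partners look like? Partner A brings the HOMO of partner A at -5.8 eV at B3LYP-D3(BJ)/def2-SVP and the LUMO of partner A at -0.8 eV at B3LYP-D3(BJ)/def2-SVP. Partner B brings the HOMO of partner B at -8.9 eV at B3LYP-D3(BJ)/def2-SVP and the LUMO of partner B at -0.3 eV at B3LYP-D3(BJ)/def2-SVP. The gap from the HOMO of partner A to the LUMO of partner B at B3LYP-D3(BJ)/def2-SVP, 5.5 eV, is smaller than the gap from the HOMO of partner B to the LUMO of partner A at B3LYP-D3(BJ)/def2-SVP, 8.1 eV. As for the charge passing between the two, partner A has given up 0.16 e of charge at the transition state, and partner B has taken up 0.16 e of charge at the transition state.

The energies remain. What follows is electronic energy at PBE0-D3(BJ)/def2-TZVP on geometries from B3LYP-D3(BJ)/def2-SVP in the gas phase wherever nothing else is named, with each barrier counted from the separated molecules. The climb can be split into the cost of deforming each partner and the interaction of the deformed pair. The 15.4 kcal/mol of electronic energy to distort partner A, the 12.7 kcal/mol of electronic energy to distort partner B and the electronic interaction energy of -21.2 kcal/mol between them add up to the barrier of 6.9 kcal/mol in electronic energy above the separated molecules at B3LYP-D3(BJ)/def2-SVP in the gas phase. The whole step comes with a -60.3 kcal/mol reaction energy in electronic energy between the separate, relaxed molecules of the two sides at PBE0-D3(BJ)/def2-TZVP//B3LYP-D3(BJ)/def2-SVP in the gas phase. A surrounding continuum enters as well. Going from the gas phase to the SMD (solvation model based on density) continuum model of acetonitrile at B3LYP-D3(BJ)/def2-SVP, in electronic energy, raises the barrier, counted from the separated molecules, by 2.6 kcal/mol. Going from the gas phase to the SMD (solvation model based on density) continuum model of toluene at B3LYP-D3(BJ)/def2-SVP, in electronic energy, moves the barrier, counted from the separated molecules, by 0.8 kcal/mol, which counts as about the same.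

The last question is the barrier itself across the methods. On the geometries optimised at B3LYP-D3(BJ)/def2-SVP, the saddle point's and those of the minima on both sides, the barrier in electronic energy above the separated molecules in the gas phase comes to 6.9 kcal/mol at B3LYP-D3(BJ)/def2-SVP, 6.4 kcal/mol at B3LYP-D3(BJ)/6-31G(d), 9.5 kcal/mol at ωB97X-D/def2-SVP, 14.6 kcal/mol at ωB97X-D/def2-TZVP and 10.2 kcal/mol at PBE0-D3(BJ)/def2-TZVP. The blind forecast of 12.0 kcal/mol for the barrier in electronic energy above the separated molecules at PBE0-D3(BJ)/def2-TZVP//B3LYP-D3(BJ)/def2-SVP in the gas phase was 1.8 kcal/mol too high, which counts as a hit.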